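What becomes of this molecule, atom by atom, when it rearranges?

Begin with the groups in the drawing, `CC[S@@:5](=O)[O:2][CH2:3][C:9]#[C:1]Cc1ccccc1>>CC[S:5](=O)(=[O:2])[C:1](Cc1ccccc1)=[C:9]=[CH2:3]`. On the left, S5 carries an ethyl group, an oxo oxygen and O2, and the drawing gives S5 a defined configuration. O2 links S5 to C3, a methylene group, and C3 is attached to C9, one end of the carbon-carbon triple bond. The other end of that triple bond, C1, bears a benzyl group.

As drawn, from left to right, this step is a [2,3] rearrangement of a propargyl sulfinate to an allenyl sulfone.

The left-hand molecule is an ethyl sulfinate ester, in which the sulfur holds one oxo oxygen and one ester oxygen, and the alkyne lies in the chain beyond O2. The right-hand molecule is an ethyl sulfone, in which the sulfur holds two oxo oxygens and an allene carbon. With two oxo oxygens on it, S5 has no drawn configuration on this side.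

The new bond is C1-S5, which joins the sulfur directly to the carbon bearing the benzyl group. The bond that is gone is C3-O2, which cuts the link between the oxygen and the methylene carbon. O2-S5 rises to a double bond, and this gives the sulfone its second oxo oxygen. C9-C3 rises to a double bond, and C3 becomes the terminal methylene end of the allene, with its two hydrogens. C1-C9, a triple bond on the left, is a double bond on the right. C9 is the middle carbon of the allene, bonded to C1 and C3 alone.

Electronic energies in the gas phase are used throughout; one set of geometries, optimised at B3LYP-D3(BJ)/def2-SVP, serves both levels; reaction energies are differences between the reactant and the product, each at its lowest located minimum. For this step the calculation gives a reaction energy of -12.1 kcal/mol at M06-2X/def2-TZVP and of -14.8 kcal/mol at ωB97M-V/def2-TZVP; that is a shift of -2.7 kcal/mol. Over 85 counted steps of this class, shifts run from -3.6 kcal/mol to -2.5 kcal/mol in eight cases of ten, with a median of -3.1 kcal/mol; this step, not one of those counted, lies inside that span. For a further step in this class, the estimate of the reaction energy at ωB97M-V/def2-TZVP is the value at M06-2X/def2-TZVP less 3.1 kcal/mol, give or take 0.6 kcal/mol (how far that span reaches from its median); the margin is on the shift between the two levels alone, not on how accurate either level is. Applied to this step, the rule turns -12.1 kcal/mol into -15.2 kcal/mol (less 3.1 kcal/mol), against -14.8 kcal/mol at ωB97M-V/def2-TZVP, a gap of 0.4 kcal/mol, inside the margin; the rule aside, 2.7 kcal/mol separates the value at M06-2X/def2-TZVP from the value at ωB97M-V/def2-TZVP.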